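Start with what sits on the reacting atoms in `COC(OC)[C:8]#[N+:3][N-:2][C:9](C)=[O:6]>>COC(OC)[c:8]1[n:3][n:2][c:9](C)[o:6]1`: C8 carries a dimethoxymethyl group, and C9 carries a methyl group and the oxygen O6. As drawn, from left to right, this step is a ring closure of an N-acyl nitrile imine to a 1,3,4-oxadiazole.

The reactant is one open chain. The dimethoxymethyl carbon, with its hydrogen and two methoxy groups, is joined to C8. C8 is triple-bonded to N3, N3 is singly bonded to N2, and N2 is singly bonded to C9, which is double-bonded to O6. The formal charges sit on neighbouring atoms: plus on N3, minus on N2, and the molecule as a whole is neutral. N2 bears no hydrogen; its two neighbours are N3 and the acetyl carbon C9. O6 is a carbonyl oxygen bonded to C9 alone, and the reactant has no bond between O6 and C8. Along the chain, the five atoms C8, N3, N2, C9 and O6 lie in that sequence.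

Between these two chain ends, C8-O6 forms. Nothing breaks. With the ring written in localised form, N2-C9 rises to a double bond, C9-O6 drops to a single bond, and C8-N3, drawn triple in the reactant, is a double bond. The nitrogen-nitrogen link and the bonds to the dimethoxymethyl and methyl groups are drawn as single bonds on both sides.

The product is a neutral five-membered ring with no formal charges, and O6 now bridges C8 and C9, each of which still bears its own group.

Barriers from the reactant at its lowest located minimum, in electronic energy, in the gas phase, on geometries optimised at B3LYP-D3(BJ)/def2-SVP. -3.1 kcal/mol: by so much this step's barrier moves from M06-2X/def2-TZVP, 8.2 kcal/mol, to ωB97M-V/def2-TZVP, 5.1 kcal/mol. The class's own record, 97 steps computed alike: a median move of -3.2 kcal/mol, eight of ten from -3.4 kcal/mol to -3.1 kcal/mol: this step lies at the upper edge of that span. A next step of this class computed alike: its barrier at M06-2X/def2-TZVP plus the class's median, give or take 0.2 kcal/mol, is what to expect at ωB97M-V/def2-TZVP: it held in eight of ten or more of these steps. For this step too the sum came within the allowance: 5.0 kcal/mol, 0.1 kcal/mol from its barrier at ωB97M-V/def2-TZVP; with nothing added the two barriers lie 3.1 kcal/mol apart; this step is itself among the 97 steps counted.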